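State the barrier of the step `C[S:9][O:2][C:6]1([C:7]#[C:5]C2CC2)CCCC1>>C[S@:9](=[O:2])[C:5](C1CC1)=[C:7]=[C:6]1CCCC1` and say how far its value moves with level of theory and medium.

On the left, C6 is a carbon of a cyclopentane ring and bears no hydrogen. It carries O2 and the alkyne carbon C7. O2 links C6 to S9, and S9 bears a methyl group. C5, the other alkyne carbon, bears a cyclopropyl group. On the right, S9 bears the methyl group, O2 as a terminal oxygen, and C5. C5, C7 and C6 now make up an allene, and C6 is still part of the cyclopentane ring. Reading the two sides against each other, C5-S9 forms and C6-O2 breaks. C7-C6 rises to a double bond, and O2-S9 rises to a double bond as well. The triple bond between C5 and C7 becomes a double bond. The reacting atoms S9, O2, C6, C7 and C5 form a ring of five atoms at the transition state.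

The step drawn here, read from left to right, is a [2,3]-sigmatropic rearrangement of a propargylic sulfenate to an allenyl sulfoxide.

The forecaster reasoned that the tertiary carbon C6 would weaken the breaking carbon-oxygen bond and lower the barrier. It reasoned that the cyclopropyl group on C5 would nudge the barrier down again. The forecaster argued that the new sulfoxide linkage would be much stronger than the sulfenate arrangement. It concluded that the whole step should be strongly downhill.

How high is the saddle point? Before any number comes the convention: unless the sentence names something else, read every energy as electronic energy at ωB97M-V/def2-TZVP on geometries from B3LYP-D3(BJ)/def2-SVP in the gas phase and every barrier as measured from the reactant at its lowest located minimum. The step has a barrier that comes to 22.8 kcal/mol above the reactant at its lowest located minimum, in electronic energy at ωB97M-V/def2-TZVP//B3LYP-D3(BJ)/def2-SVP in the gas phase.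

The blind forecast of 19.0 kcal/mol for the barrier in electronic energy above the reactant at its lowest located minimum at ωB97M-V/def2-TZVP//B3LYP-D3(BJ)/def2-SVP in the gas phase was 3.8 kcal/mol too low.

How does this value depend on the level?

Level after level on the same structures (the saddle point and the minima on both sides, from B3LYP-D3(BJ)/def2-SVP), the barrier in electronic energy above the reactant at its lowest located minimum in the gas phase reads 19.3 kcal/mol at B3LYP-D3(BJ)/def2-SVP, 14.1 kcal/mol at B3LYP-D3(BJ)/def2-TZVP, 26.8 kcal/mol at ωB97X-D/def2-SVP and 22.8 kcal/mol at ωB97M-V/def2-TZVP.

Two of these values also read as shifts from the first.

Set against B3LYP-D3(BJ)/def2-SVP, B3LYP-D3(BJ)/def2-TZVP//B3LYP-D3(BJ)/def2-SVP lowers the barrier, counted from the reactant at its lowest located minimum, by 5.2 kcal/mol; both barriers are in electronic energy in the gas phase.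

Set against B3LYP-D3(BJ)/def2-SVP, ωB97X-D/def2-SVP//B3LYP-D3(BJ)/def2-SVP raises the barrier, counted from the reactant at its lowest located minimum, by 7.5 kcal/mol; both barriers are in electronic energy in the gas phase.

What does the medium do? First, the barrier, counted from the reactant at its lowest located minimum, moves by 0.2 kcal/mol on the way from the gas phase into a conductor-like polarizable continuum model of acetonitrile, at B3LYP-D3(BJ)/def2-SVP, in electronic energy: the two values count as about the same. Next, the barrier, counted from the reactant at its lowest located minimum, moves by 0.1 kcal/mol on the way from the gas phase into the SMD (solvation model based on density) continuum model of acetonitrile, at B3LYP-D3(BJ)/def2-SVP, in electronic energy: the two values count as about the same. Then, the barrier, counted from the reactant at its lowest located minimum, moves by 0.0 kcal/mol on the way from the gas phase into a conductor-like polarizable continuum model of toluene, at B3LYP-D3(BJ)/def2-SVP, in electronic energy: the two values count as about the same. Finally, the barrier, counted from the reactant at its lowest located minimum, moves by 0.0 kcal/mol on the way from the gas phase into the SMD (solvation model based on density) continuum model of toluene, at B3LYP-D3(BJ)/def2-SVP, in electronic energy: the two values count as about the same.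

Where does the step lead? The path ends on a -0.3 kcal/mol reaction energy between the minima at the two ends of the path, in electronic energy at ωB97M-V/def2-TZVP//B3LYP-D3(BJ)/def2-SVP in the gas phase. The calculation also reports a -0.8 kcal/mol reaction energy between the reactant and the product, each at its lowest located minimum, in electronic energy at ωB97M-V/def2-TZVP//B3LYP-D3(BJ)/def2-SVP in the gas phase.

The blind forecast of -23.0 kcal/mol for the reaction energy in electronic energy between the reactant and the product, each at its lowest located minimum at ωB97M-V/def2-TZVP//B3LYP-D3(BJ)/def2-SVP in the gas phase was 22.2 kcal/mol too low.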